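Here is the step on the board: `c1c([C@H]2C(=O)N=C(Nc3c([c:8]c(C#N)cc3)OC[CH:3]=[CH2:6])N2)cccc1>>C1(Nc2ccc([c:8]3c2OC[CH:3][CH2:6]3)C#N)N[C@@H](c2ccccc2)C(N=1)=O`. Let us read the neighbourhood of the reacting atoms. C8 is a ring carbon with an open valence; one of its ring neighbours carries the cyano group, and the other carries the oxygen of the allyloxy group. That oxygen is tied through a methylene group to C3, and C3 is double-bonded to C6, the methylene end of the chain. Next to the oxygen-bearing carbon sits the nitrogen that ties on the second ring, the one with the phenyl group.

Read left to right, the step is a six-membered ring closure by an aryl radical onto an allyl group.

What has to change? C6-C8 forms, and C6-C3 becomes single. In the product the open valence stands on C3, inside the new ring.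

Now the open questions. How close are C6 and C8 at the saddle? How far has the double bond between C3 and C6 stretched there? How high is the climb, and where does the step finish?

For the new bond, the calculation places C6-C8 at 2.34 Å in the transition state, and beside it we write C6-C8 at 1.51 Å at the product end. For the old double bond we put three lengths on the board: C6-C3 at 1.32 Å at the path's start, C6-C3 at 1.34 Å at the saddle point and C6-C3 at 1.48 Å at the product end of the path.

Now the energies: the zero is the starting minimum, with gas-phase electronic energy. Both geometries and energies are those of the neural network potential OrbMol v2. The step has a barrier of 5.5 kcal/mol. The step as a whole comes with a -41.9 kcal/mol reaction energy, from one end of the path to the other. The barrier rests on a single initial conformer. The potential aims to copy ωB97M-V in def2-TZVPD.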